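A: The forecaster saw the two drawn structures, the list of bonds that change, the level and the medium. It saw no energy, no distance and no bond order. The reactant is `C[C@H:6]1[C:2](N)(N)[C:3](N)=[C:7]1C`, a ring of four carbons, and the product is the open chain `C/[CH:6]=[C:7](/C)[C:3](N)=[C:2](N)N`.

B: Then let us read the drawing ourselves. Which bonds change?

A: C2-C6 breaks. C3-C7 drops to a single bond. C3-C2 rises to a double bond, and C7-C6 rises to a double bond. C2 bears two amino groups, C3 bears one, and C6 and C7 each bear a methyl group. The reacting atoms form a ring of four at the saddle point.

B: How did the forecaster reason toward the barrier?

A: The forecaster reasoned that the lone pairs of the two amino groups on C2 would weaken the scissile bond. It thought that they would also stabilise the pi centre developing at that terminus. The forecaster reasoned that the bond should therefore stretch readily, so the barrier should come out well under that of an unsubstituted ring. The methyl group on C6 was expected to help a little further.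

B: And the position of the transition state?

A: The forecaster expected a strong release of energy, from the opening of the small ring and from the conjugated diene that would result. It reasoned that such a step, with a weakened bond, should have a saddle point close to the reactant in character. The forecaster pictured C2 and C6 as only moderately separated there, and that picture gave its guess for the distance.

B: Now the calculation. Geometry before energies, please. What do bond order and charge mean here?

A: On that convention: the charges are IAO charges and the bond orders are of Wiberg's kind, in the IAO basis, at B3LYP-D3(BJ)/def2-SVP on the data set's geometries. The saddle point has C2-C6 at 2.25 Å at the transition state, with a C2-C6 bond order of 0.43.

B: How far has the breaking bond changed?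

A: In terms of bond order, C2-C6 has made 55% of its change in bond order.

B: What of the other three bonds of the ring?

A: The calculation gives a C3-C2 bond order of 1.14, a C3-C7 bond order of 1.50 and a C7-C6 bond order of 1.29.

B: Is charge separated across the two termini?

A: The calculation puts 0.21 e on C2 and -0.21 e on C6.

B: Then the energies. Under which convention?

A: Throughout, energies are given in electronic energy at B3LYP-D3/TZVP in the gas phase, unless something else is named, and a barrier is counted from the reactant as the data set optimised it on its own. The energies are the RGD1 data set's own, at B3LYP-D3/TZVP; the set assigned the saddle point to this reaction with a trained classifier and reports no path followed from it at a DFT level; bond orders and charges are ours, at B3LYP-D3(BJ)/def2-SVP on the data set's geometries. The data set lists this step in the opposite direction: the side told here as the reactant is the one that it lists as the product, and the barrier told here is counted from the data set's own energies of the saddle point and of that side.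

B: How high is the climb?

A: The calculation gives a barrier in electronic energy at B3LYP-D3/TZVP in the gas phase (above the reactant as the data set optimised it on its own) that comes to 27.6 kcal/mol.

B: And the balance between the two sides?

A: It gives a reaction energy of -16.2 kcal/mol in electronic energy at B3LYP-D3/TZVP in the gas phase (between the molecules of the two sides, each as the data set optimised it on its own).

B: So what does closing the ring again cost?

A: The way back faces a 43.8 kcal/mol reverse barrier in electronic energy at B3LYP-D3/TZVP in the gas phase (above the product as the data set optimised it on its own).

B: Take the verdicts item by item. The distance?

A: On the breaking bond: the blind forecast of 2.15 Å for C2-C6 at the transition state came out 0.10 Å too short, which counts as a hit.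

B: The barrier?

A: On its height: the blind forecast of 24.0 kcal/mol for the barrier in electronic energy at B3LYP-D3/TZVP in the gas phase (above the reactant as the data set optimised it on its own) came out 3.6 kcal/mol too low.

B: And the character of the saddle point?

A: On its position: the blind forecast that the transition state would be early does not hold: the transition state is central.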